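Bonds to make and break in `C[C:4](=[CH2:2])[CH-:1][N+:6]#[C:9]c1ccncc1>>C[C:4]1=[CH:1][N:6]=[C:9](c2ccncc2)[CH2:2]1`: C9-C2 forms, C4-C2 drops to a single bond, C1-C4 rises to a double bond, and C9-N6 goes from triple to double as drawn. No atom pair comes apart outright, which is worth remembering for later. The reactant is a nitrile ylide, neutral overall, with a formal negative charge on C1 and a formal positive charge on N6. C1 carries one hydrogen and sits between N6 and C4. C4 bears a methyl group, and C2 is a methylene end with two hydrogens. N6 is triple-bonded to C9, and C9 bears a pyridine ring through the ring carbon para to the ring nitrogen. Reading along the chain gives C2, C4, C1, N6, C9, with carbon at both ends. The product carries no formal charges and has one new ring of five atoms. In that ring C2 is a methylene group lying between C4 and C9, and N6 is an imine nitrogen.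

Of this reaction's class 53 reactions are computed by us and summarised on a card (the numbers of one class's reactions, counted together); each is, as drawn, a 1,5-electrocyclisation of a C-vinyl nitrile ylide; all of them start from a nitrile ylide with a prop-1-en-2-yl group on the carbanion carbon and a carbon group on the nitrile carbon, a C-vinyl nitrile ylide with methyl on the nitrile carbon and a group on the inner carbon of the vinyl group or a C-vinyl nitrile ylide with a para-substituted phenyl ring on the nitrile carbon. At ωB97M-V/def2-TZVP//B3LYP-D3(BJ)/def2-SVP in the gas phase, all energies are electronic; a barrier counts from the minimum at the reactant end of the path. The card's median barrier is 9.9 kcal/mol, and eight of ten of its barriers lie between 9.1 kcal/mol and 10.8 kcal/mol. As an estimate for a member left out, the median of the others has a mean absolute error of 0.6 kcal/mol; for 100% of the members it lies within two kcal/mol. Left out in its turn, this reaction is given 9.9 kcal/mol. Calculated, this reaction's barrier is 9.1 kcal/mol. Among the card's barriers this one lies at the lower edge of the span that holds eight of ten, within 0.1 kcal/mol of that end. The estimate came out 0.8 kcal/mol too high, a miss larger than the card's mean error of 0.6 kcal/mol. At the saddle point, for C9-C2 eight of ten of the card's reactions have 2.43 Å to 2.46 Å, the card estimates 2.45 Å, and the calculation gives 2.46 Å.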